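Look at the board, and read the two reacting ends before anything else. Here is the step as drawn: `C=C[N:8]=[N+:7]=[N-:6].C[C:3](C)=[CH:2]C1CCC1>>C=C[N:8]1[N:7]=[N:6][C@@H:2](C2CCC2)[C:3]1(C)C`. On the azide, N8 carries the vinyl group, N7 sits in the middle of the three nitrogens with the formal positive charge, and N6 stands at the open end with the formal negative charge and no substituent at all. On the alkene, C3 carries two methyl groups and no hydrogen, while C2 carries one hydrogen and a cyclobutyl ring of four carbons. As drawn, from left to right, this step is a 1,3-dipolar cycloaddition of an azide to an alkene.

Now count what must change, straight off the drawing. Two bonds form, N8-C3 and N6-C2. They close a ring of five atoms: N8, N7, N6, C2 and C3. C3-C2 drops to a single bond, and N8-N7 drops to a single bond. In the drawn product, C3, with its two methyl groups, is bonded to N8, which keeps its vinyl group. C2, with its cyclobutyl ring, is bonded to N6, and the formal charges on N7 and N6 are gone.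

Let us follow the path from the reactant end. You need two conventions for that. The level is B3LYP-D3(BJ)/def2-SVP in the gas phase, the energies are given in electronic energy and a barrier is counted from the complex of the two partners, unless something else is named. Bond orders are Wiberg bond orders in the IAO basis and charges are IAO charges.

Keep your eye on two distances, N8 to C3 and N6 to C2. In the calculation, 3% into the stretch of the path in which the bonds change, the electronic energy at B3LYP-D3(BJ)/def2-SVP in the gas phase stands at 12.6 kcal/mol above the complex of the two partners; N8-C3 is 2.53 Å long (bond order 0.05), N6-C2 is 2.58 Å long (0.06).

Now, where on the path does the transition state for closing the ring lie? The transition state comes at 41% of the stretch of the path in which the bonds change. And how high is the barrier at that transition state? The calculation gives a barrier of 19.4 kcal/mol above the complex of the two partners, in electronic energy at B3LYP-D3(BJ)/def2-SVP in the gas phase. Beside it stands a barrier of 24.8 kcal/mol above the complex of the two partners, in electronic energy at ωB97M-V/def2-TZVP//B3LYP-D3(BJ)/def2-SVP in the gas phase.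

Is this transition state early or late? Early or late is judged here by the bond orders: on average the two forming bonds have come 33% of their way at the transition state (early under 40%, late over 60%), which makes it early; the place on the way, in per cent of the stretch, is a second measure. The path has a single stage.

Now look again at N8-C3 and N6-C2. On the calculated path, 97% into the stretch of the path in which the bonds change, the electronic energy at B3LYP-D3(BJ)/def2-SVP in the gas phase stands at 10.1 kcal/mol below the complex of the two partners; N8-C3 is 1.66 Å long (bond order 0.83), N6-C2 is 1.52 Å long (0.95). The path goes on beyond the point at 97% of that stretch: the energy there is still 11.8 kcal/mol above the minimum at the product end of the path. The computed step has a -21.9 kcal/mol reaction energy between the minima at the two ends of the path, in electronic energy at B3LYP-D3(BJ)/def2-SVP in the gas phase.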